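`C[C-:9]=[NH2+:1].C#C[CH:7](C)O`

Let us start with the bonds. C7-H7 breaks, C9-H7 forms, and C7-C9 forms. You can read all of that off the labelled equation `C[C-:9]=[NH2+:1].C#C[CH:7](C)O>>C#C[C:7](C)(O)[CH:9](C)[NH2:1]`.

What are the two molecules? One is `C[C-:9]=[NH2+:1]`, whose carbon C9 is drawn with a negative formal charge next to a positively charged nitrogen N1. The other is `C#C[CH:7](C)O`, where C7 carries a methyl group, a hydroxyl group, an ethynyl group and the hydrogen H7. In the product `C#C[C:7](C)(O)[CH:9](C)[NH2:1]` the former H7 sits on C9, and C9 is joined to C7. As drawn, C9-N1 drops to a single bond.

Which atoms make up the ring at the saddle point? C7, H7 and C9, a ring of three reacting atoms; the changing bond to N1 lies outside it.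

Now a word on method. The saddle point and the minima on both sides were optimised at B3LYP-D3(BJ)/def2-SVP, and every other level named below is a single point on those geometries. Before any energy, fix the convention: unless something else is named, an energy here is an electronic energy at B3LYP-D3(BJ)/def2-SVP in the gas phase, and a barrier is counted from the separated molecules.

How high is the barrier for this insertion, and how does the value depend on the level you quote it at? For this saddle point, the barrier in electronic energy above the separated molecules in the gas phase, always with the saddle point and the minima on both sides as optimised at B3LYP-D3(BJ)/def2-SVP, comes to 5.9 kcal/mol at B3LYP-D3(BJ)/def2-SVP, 16.0 kcal/mol at M06-2X/def2-TZVP and 17.9 kcal/mol at ωB97M-V/def2-TZVP.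

Next, set each of the other levels against the geometry's own level, in that order. What does the M06-2X single point do? Here, going from B3LYP-D3(BJ)/def2-SVP to M06-2X/def2-TZVP//B3LYP-D3(BJ)/def2-SVP, in electronic energy in the gas phase, raises the barrier, counted from the separated molecules, by 10.1 kcal/mol. And the remaining level? There, going from B3LYP-D3(BJ)/def2-SVP to ωB97M-V/def2-TZVP//B3LYP-D3(BJ)/def2-SVP, in electronic energy in the gas phase, raises the barrier, counted from the separated molecules, by 12.1 kcal/mol.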